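The reaction as drawn, `C[c:9]1[n:1][n:5](C(F)(F)F)[c:6](=O)[o:8]1>>C[C:9]#[N+:1][N-:5]C(F)(F)F.O=[C:6]=[O:8]`, has a methyl group on C9 and a trifluoromethyl group on N5. As drawn, from left to right, this step is a loss of carbon dioxide from a 1,3,4-oxadiazol-2(3H)-one to a nitrile imine. The reactant is a five-membered ring of C9, N1, N5, C6 and O8, with N1 joined to both C9 and N5, and O8 joined to both C9 and C6. C6 is a carbonyl carbon: beyond its two ring bonds, to N5 and O8, it carries a doubly bonded oxygen outside the ring. Two ring bonds break, C9-O8 and N5-C6. These two bonds lie on either side of C6-O8, so the ring splits into two units. C6 and O8, with the carbonyl oxygen, make up carbon dioxide, in which C6-O8 rises to a double bond. C9, N1 and N5 make up an open chain with the methyl group at one end and the trifluoromethyl group at the other. In that chain C9-N1, drawn double in the ring, is a triple bond. The reactant carries no formal charges, whereas the chain as drawn has a formal positive charge on N1 and a formal negative charge on N5. Each barrier stands above the reactant at its lowest located minimum; every structure stays as optimised in the gas phase; a solvent model changes the energy alone; the barriers told here are electronic energies, all at B3LYP-D3(BJ)/def2-SVP. This step's barrier is 50.2 kcal/mol in the gas phase and 46.9 kcal/mol in a conductor-like polarizable continuum model of acetonitrile; that makes a shift of -3.3 kcal/mol. Taking the 111 counted steps of the class together, the shift of the barrier has -4.0 kcal/mol as its median and -5.4 kcal/mol to -2.7 kcal/mol as the span of eight in ten; this step, itself counted, lies within that span. With a further step of the class in view, the barrier in the conductor-like model of acetonitrile is estimated as the one in the gas phase less 4.0 kcal/mol, in most cases within 1.4 kcal/mol, the span's greatest distance from the median; such a margin leaves the continuum model's own error aside. This step's barrier by the rule is 50.2 kcal/mol less 4.0 kcal/mol, which is 46.2 kcal/mol; the calculation in the conductor-like model of acetonitrile gives 46.9 kcal/mol; the two lie 0.7 kcal/mol apart, inside the margin; had nothing been taken off, 3.3 kcal/mol would lie between the two.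

How often such an estimate holds was counted on some computed cases of the class; for further cases it may hold less often.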